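`COC[CH2:2]/[CH:3]=[CH:5]\[CH:7]=[CH:6]/[CH:11]=[CH2:9]>>COC/[CH:2]=[CH:3]/[CH:5]=[CH:7]\[CH:6]=[CH:11]/[CH3:9]`

`Fc1ccc([CH2:2]/[CH:3]=[CH:5]\[CH:7]=[CH:6]/[CH:11]=[CH2:9])cc1>>Fc1ccc(/[CH:2]=[CH:3]/[CH:5]=[CH:7]\[CH:6]=[CH:11]/[CH3:9])cc1`

One class holds both reactions shown: taken from left to right as drawn, either one is a [1,7]-sigmatropic hydrogen shift.

The one thing that differs between the two structures is the group on C2: a methoxymethyl group in the methoxymethyl member, a 4-fluorophenyl group in the 4-fluorophenyl member. On the left-hand side of each reaction stands an open chain of seven carbons, running C2, C3, C5, C7, C6, C11, C9, with C9 as a methylene end and C2 as a saturated carbon that carries H2. On the right-hand side stands an isomer: C9 is now a methyl end that carries the former H2, and C2 is a carbon of a double bond. In both reactions the H2-C9 bond forms and the H2-C2 bond breaks. Each of C2-C3, C5-C7 and C6-C11 rises to a double bond; each of C3-C5, C7-C6 and C11-C9 drops to a single bond. The changed group stands directly on C2 on both sides, so it is on an atom whose bonds change, at the other end of the chain from C9. In the methoxymethyl member a methylene carbon joins C2, and the oxygen is bonded to that methylene carbon. In the 4-fluorophenyl member a ring carbon joins C2, and the fluorine sits para to it on the ring.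

Reaction energies are ranked with their signs, the more negative being the lower, and not ranked at 1.0 kcal/mol or less apart; what is compared throughout is the electronic reaction energy in the gas phase; one definition serves both members: right-hand side less left-hand side, taken between the reactant and the product, each at its lowest located minimum; reactants and products keep the structures optimised at B3LYP-D3(BJ)/def2-SVP, at whichever level their energy is computed.

At B3LYP-D3(BJ)/def2-SVP the methoxymethyl member shows a reaction energy of -3.8 kcal/mol, the 4-fluorophenyl member one of -7.8 kcal/mol; the two differ by 4.0 kcal/mol, with the 4-fluorophenyl member the lower.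

At ωB97M-V/def2-TZVP the reaction energy of the methoxymethyl member is -3.0 kcal/mol and that of the 4-fluorophenyl member -4.7 kcal/mol, so that the 4-fluorophenyl member lies 1.7 kcal/mol lower.

Subtracting the methoxymethyl member's reaction energy from the 4-fluorophenyl member's gives the energy of a formal exchange: the 4-fluorophenyl member's reaction forwards, the methoxymethyl member's backwards.

As the level changes, the methoxymethyl member's reaction energy shifts by +0.8 kcal/mol, the 4-fluorophenyl member's by +3.1 kcal/mol; the difference was -4.0 kcal/mol and becomes -1.7 kcal/mol: a change of 2.3 kcal/mol.

Within the class (164 counted pairs from 66 reactions), this change of level shifts a reaction energy by 0.7 kcal/mol and the difference within a pair by 1.2 kcal/mol, median sizes; in eight pairs out of ten the difference changes by at most 2.3 kcal/mol; for the 96 pairs that can be ranked at B3LYP-D3(BJ)/def2-SVP, the ranking at ωB97M-V/def2-TZVP is the same in 80, reversed in none and too close to call in 16; that count includes this pair.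

Given a further pair from this class, take the difference at ωB97M-V/def2-TZVP to be its value at B3LYP-D3(BJ)/def2-SVP: within 2.3 kcal/mol of that value eight times out of ten; of the 96 ranked pairs the ranking survives in 80; single reaction energies are shifted no more than differences in this class: 0.7 kcal/mol against 1.2 kcal/mol in the median; agreement between the two settings is counted; the accuracy of either level is a separate matter.

For this pair the rule is off by 2.3 kcal/mol, a miss within the 2.3 kcal/mol that covers eight pairs in ten; at B3LYP-D3(BJ)/def2-SVP as at ωB97M-V/def2-TZVP, the lower reaction energy belongs to the 4-fluorophenyl member.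

How often such an estimate holds was counted on some computed cases of the class; for further cases it may hold less often.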